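I start from the drawing: `C([C@@H]1[C@H](CC(N(c2nn3nc(nc3cc2)C(F)(F)F)[CH2:1]1)=O)c1c(cc(F)c(F)c1)F)N.[N:7]1(C(=O)c2ccccc2C1=O)[O:2]>>C1C(N(c2ccc3n(n2)nc(n3)C(F)(F)F)[CH:1][C@H](CN)[C@H]1c1cc(c(F)cc1F)F)=O.c1cc2C(=O)[N:7](C(c2cc1)=O)[OH:2]`. The forecaster thought that the electrophilic oxygen-centred radical of the phthalimide oxyl would abstract H1 from C1.

In kind, the step is a hydrogen atom transfer to the phthalimide N-oxyl radical.

I read the structures myself. H1 sits on C1. C1 is a ring carbon bonded to the lactam nitrogen. O2 is the oxygen on N7, and N7 stands between the two carbonyl groups of the phthalimide. C1-H1 breaks and H1-O2 forms.

Now the forecast for the barrier. The forecaster reasoned that the carbon radical at C1 would gain some stabilisation from the nitrogen lone pair. It assumed that this lone pair would be shared with the lactam carbonyl and pulled on by the fused ring bearing the trifluoromethyl group. That stabilisation should stay moderate, and the carbon-hydrogen bond at C1 should stay fairly strong. The forecaster expected the transition state to gain from partial positive charge on C1 and partial negative charge on the oxyl fragment. It argued that the acyl and heteroaryl groups on nitrogen would resist this charge shift. The usual polar help should thus be weakened. The forecaster concluded that the barrier would exceed that of an ordinary position next to an amine nitrogen.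

Now the forecast for the geometry. The forecaster reasoned that a transfer close to thermoneutral would give a near-central transition state shifted slightly late. It expected the oxygen-hydrogen distance to be the shorter of the two, since oxygen-hydrogen bonds should be intrinsically shorter.

I turn to the calculation.

The measure is gas-phase free energy (298 K, 1 atm, low modes treated after Grimme), from the complex of both partners.

The geometries and energies were taken from OrbMol v2, which is a neural network potential. The potential stands in for ωB97M-V/def2-TZVPD. The electronic energies were corrected by a small network trained on like steps at the potential's target DFT level.

Height comes first. This step shows a barrier that comes to 18.9 kcal/mol. The blind forecast of 15.0 kcal/mol for the barrier ended up 3.9 kcal/mol too low. Just one starting conformer and arrangement of the partners was followed.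

Then the bonds, beginning on the oxyl side. There I read N7-O2 measuring 1.25 Å at the path's reactant end, N7-O2 measuring 1.33 Å at the saddle point and N7-O2 measuring 1.36 Å at the product end of the path.

Now the carbon-hydrogen bond that breaks. The reactant has C1-H1 measuring 1.09 Å at the path's start. The saddle point has C1-H1 measuring 1.33 Å. The guess of 1.31 Å for C1-H1 proved 0.02 Å too short.

One bond remains, the one that forms. The product has H1-O2 at 0.98 Å in the path's last minimum. The saddle point gives H1-O2 at 1.23 Å at the transition state. The forecast of 1.21 Å for H1-O2 proved 0.02 Å too short. The correction enters the electronic energy only, and the thermal terms are the potential's own.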